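In the reaction `Fc1ccc([N:8]=[N+:1]=[N-:7])cc1.CCC[C:9]#[N:6]>>CCC[c:9]1[n:8](-c2ccc(F)cc2)[n:1][n:7][n:6]1`, a fluorinated benzene ring sits on N8, with the fluorine on the ring carbon opposite the one bonded to N8, and a propyl chain sits on C9. N7, the terminal nitrogen of the azide, carries no substituent, and neither does N6, the nitrogen of the cyano group. As drawn, N1 bears a formal positive charge, N7 a formal negative one, and C9 and N6 are joined by a triple bond. As drawn, from left to right, this step is a 1,3-dipolar cycloaddition of an organic azide to a cyano group. Partner A is `[N-:7]=[N+:1]=[N:8]c1ccc(F)cc1`, which bears N1, N7 and N8, and partner B is `CCC[C:9]#[N:6]`, which bears N6 and C9. Two bonds form, N8-C9 and N7-N6, and they close a five-membered ring of C9, N8, N1, N7 and N6, in which neither formal charge of the azide remains. Bond orders are Wiberg bond orders in the IAO basis and charges are IAO charges, at B3LYP-D3(BJ)/def2-SVP. Which of the two new bonds has come further at the transition state, and what has become of the three bonds that stay in the ring?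

In the calculation, the optimised transition state has 1.96 Å for N8-C9 and 2.02 Å for N7-N6 at the transition state. The two forming bonds end with N8-C9 at 1.36 Å at the product end of the path and N7-N6 at 1.35 Å. The saddle point shows a bond order of 0.40 for N8-C9 at the transition state and a bond order of 0.40 for N7-N6. N8-C9 has made 32% of its change in bond order, and N7-N6 has made 31% of its change in bond order. N8-C9 and N7-N6 are about equally far along at the transition state, with a synchronicity of 0.98 at the transition state. The bonds that stay in the ring show a bond order of 1.34 for N8-N1 at the transition state, a bond order of 2.11 for N1-N7 and a bond order of 2.44 for C9-N6. Along the path the bonds change in one stage, and the transition state is early.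

Which partner gives electrons to the other on the way to this point? The computed structure carries a net charge of 0.02 e on partner A at the transition state and a net charge of -0.02 e on partner B at the transition state.

How high is the barrier, and where does the step end? The level is ωB97M-V/def2-TZVP//B3LYP-D3(BJ)/def2-SVP in the gas phase, the energies are given in electronic energy and a barrier is counted from the complex of the two partners, unless something else is named. The calculation gives a barrier of 31.8 kcal/mol above the complex of the two partners, in electronic energy at ωB97M-V/def2-TZVP//B3LYP-D3(BJ)/def2-SVP in the gas phase. The step ends with a -24.0 kcal/mol reaction energy between the minima at the two ends of the path, in electronic energy at ωB97M-V/def2-TZVP//B3LYP-D3(BJ)/def2-SVP in the gas phase.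

Which pair of frontier orbitals lies closer in energy? The gap from the HOMO of partner B to the LUMO of partner A at B3LYP-D3(BJ)/def2-SVP, 7.7 eV, is larger than the gap from the HOMO of partner A to the LUMO of partner B at B3LYP-D3(BJ)/def2-SVP, 7.0 eV. And what does it cost to bend each partner into its shape at the saddle point? The electronic distortion energy of partner A at B3LYP-D3(BJ)/def2-SVP in the gas phase, 26.1 kcal/mol, is larger than that of partner B, 10.3 kcal/mol. The 26.1 kcal/mol of electronic energy to distort partner A, the 10.3 kcal/mol of electronic energy to distort partner B and the electronic interaction energy of -14.4 kcal/mol between them add up to the barrier of 22.0 kcal/mol in electronic energy above the separated molecules at B3LYP-D3(BJ)/def2-SVP in the gas phase.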